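A: Start from the structure, `C/[C:9](O)=[N+:7](\[O-:3])[NH:8]C`. C9 carries a methyl group and a hydroxyl group and is drawn with a double bond to N7. N7 has a formal positive charge, holds the negatively charged O3, and is bonded to N8. N8 bears one hydrogen and a methyl group.

B: And the product?

A: `C[C:9](O)([NH:8]C)[N:7]=[O:3]`. Now N8 sits on C9, and N7 keeps only C9 and O3. So C9-N8 forms and N8-N7 breaks. In the drawings C9-N7 drops to a single bond, and N7-O3 rises to a double bond. The formal charges on N7 and O3 are gone.

B: The methylamino group moves from N7 to the neighbouring carbon, then. What does the saddle point look like?

A: At the saddle point C9, N7 and N8 form a three-membered ring of reacting atoms. O3 lies outside that ring, and so does the changing bond N7-O3.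

B: Before any number, what is the convention?

A: For everything we quote, unless something else is named, an energy here is an electronic energy at B3LYP-D3(BJ)/def2-SVP in the gas phase, and a barrier is counted from the minimum at the reactant end of the path. The saddle point and the minima on both sides were optimised there, and every other level is a single point on those structures.

B: How high is the barrier at the geometry's own level, and where does the product end lie?

A: The optimised path has a barrier of 43.8 kcal/mol in electronic energy above the minimum at the reactant end of the path at B3LYP-D3(BJ)/def2-SVP in the gas phase. Across the step the calculation finds a reaction energy in electronic energy between the minima at the two ends of the path at B3LYP-D3(BJ)/def2-SVP in the gas phase that comes to -2.0 kcal/mol.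

B: What is left when the dispersion term is taken away?

A: The single points then show a barrier of 44.7 kcal/mol in electronic energy above the minimum at the reactant end of the path at B3LYP/def2-SVP//B3LYP-D3(BJ)/def2-SVP in the gas phase. For the term itself, at B3LYP-D3(BJ)/def2-SVP, in electronic energy, the D3(BJ) dispersion term moves the barrier, counted from the minimum at the reactant end of the path, by 0.9 kcal/mol, which counts as about the same. The two end minima are separated by a reaction energy in electronic energy between the minima at the two ends of the path at B3LYP/def2-SVP//B3LYP-D3(BJ)/def2-SVP in the gas phase that comes to -0.9 kcal/mol.

B: And the remaining level, with its other basis set?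

A: On the same structures it yields a barrier of 47.3 kcal/mol in electronic energy above the minimum at the reactant end of the path at ωB97M-V/def2-TZVP//B3LYP-D3(BJ)/def2-SVP in the gas phase. For the two ends it has a reaction energy in electronic energy between the minima at the two ends of the path at ωB97M-V/def2-TZVP//B3LYP-D3(BJ)/def2-SVP in the gas phase that comes to -6.7 kcal/mol.

B: How does that barrier stand against the geometry's own level?

A: Computed on those structures, in electronic energy in the gas phase, the change from B3LYP-D3(BJ)/def2-SVP to ωB97M-V/def2-TZVP//B3LYP-D3(BJ)/def2-SVP raises the barrier, counted from the minimum at the reactant end of the path, by 3.5 kcal/mol.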